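Question: for the hydrogen shift `c1n[c:1](O[CH3:2])[cH:8][nH]1>>C1=N[C:1](=[O+][CH2-:2])[CH2:8]N1`, how high is the barrier, and by how much does it move when the level of theory is changed on the same set of optimised structures?

Two bonds carry the step: C2-H2 breaks and C8-H2 forms. In the reactant `[CH3:2]O[c:1]1[cH:8][nH]cn1` the methyl carbon C2 hangs on the oxygen atom, and that oxygen is attached to the ring carbon C1. C8 is the ring neighbour of C1. H2 thus travels from C2 to C8, and at the saddle point the reacting atoms form a ring of five atoms. In the product `[CH2-:2][O+]=[C:1]1[CH2:8]NC=N1` C8 holds two hydrogen atoms, C2 is drawn with a negative formal charge and the oxygen atom with a positive one. C1-C8 is drawn as a single bond in the product, and a double bond is drawn from C1 to the oxygen atom.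

The structures say which atoms move; they give no energy. What does the climb to the saddle point cost, and where does the product lie relative to the reactant? As a convention, energies are given in electronic energy at B3LYP-D3(BJ)/def2-SVP in the gas phase, unless something else is named, and a barrier is counted from the minimum at the reactant end of the path. At the geometry's own level the calculation gives a barrier of 63.7 kcal/mol in electronic energy above the minimum at the reactant end of the path at B3LYP-D3(BJ)/def2-SVP in the gas phase. For the product end it gives a reaction energy in electronic energy between the minima at the two ends of the path at B3LYP-D3(BJ)/def2-SVP in the gas phase that comes to 59.1 kcal/mol.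

What do the other levels give as single points on these structures? The nearest relative by name comes next, and here the calculation gives a barrier of 64.2 kcal/mol in electronic energy above the minimum at the reactant end of the path at B3LYP/def2-SVP//B3LYP-D3(BJ)/def2-SVP in the gas phase. Against the geometry's own level, going from B3LYP-D3(BJ)/def2-SVP to B3LYP/def2-SVP//B3LYP-D3(BJ)/def2-SVP, in electronic energy in the gas phase, moves the barrier, counted from the minimum at the reactant end of the path, by 0.5 kcal/mol, which counts as about the same. The reaction energy is obtained as a reaction energy in electronic energy between the minima at the two ends of the path at B3LYP/def2-SVP//B3LYP-D3(BJ)/def2-SVP in the gas phase that comes to 59.3 kcal/mol.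

Next in line, the calculation gives a barrier of 70.9 kcal/mol in electronic energy above the minimum at the reactant end of the path at M06-2X/def2-TZVP//B3LYP-D3(BJ)/def2-SVP in the gas phase. As for the shift, going from B3LYP-D3(BJ)/def2-SVP to M06-2X/def2-TZVP//B3LYP-D3(BJ)/def2-SVP, in electronic energy in the gas phase, raises the barrier, counted from the minimum at the reactant end of the path, by 7.2 kcal/mol. Alongside it stands a reaction energy in electronic energy between the minima at the two ends of the path at M06-2X/def2-TZVP//B3LYP-D3(BJ)/def2-SVP in the gas phase that comes to 67.4 kcal/mol.

For the remaining level the calculation gives a barrier of 69.8 kcal/mol in electronic energy above the minimum at the reactant end of the path at ωB97M-V/def2-TZVP//B3LYP-D3(BJ)/def2-SVP in the gas phase. It also gives a reaction energy in electronic energy between the minima at the two ends of the path at ωB97M-V/def2-TZVP//B3LYP-D3(BJ)/def2-SVP in the gas phase that comes to 68.6 kcal/mol. As for the shift, going from B3LYP-D3(BJ)/def2-SVP to ωB97M-V/def2-TZVP//B3LYP-D3(BJ)/def2-SVP, in electronic energy in the gas phase, raises the barrier, counted from the minimum at the reactant end of the path, by 6.1 kcal/mol.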